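On the page: `C[C:6](C)=[CH2:2].C/[CH:9]=[N:4]/[NH2:7]>>[H]/[N:7]=[N:4]\[CH:9](C)[C:6](C)(C)[CH3:2]`. The forecaster thought straight away of an ene-type transfer with one hydrogen moving around a cyclic array of six atoms. Partner A is `C/[CH:9]=[N:4]/[NH2:7]`, which bears N4, N7, H7 and C9, and partner B is `[CH2:2]=[C:6](C)C`, which bears C2 and C6. As drawn, N7-H7 breaks, C2-H7 forms and C6-C9 forms, while C9-N4 drops to a single bond, N4-N7 rises to a double bond and C6-C2 drops to a single bond. C6 carries two methyl groups and C9 carries one.

The forecaster reasoned through the barrier one feature at a time. It expected the carbon-carbon bond to form reluctantly because it saw a plain alkene with no electron-withdrawing group to lower its vacant orbital. The forecaster argued that C6 turning quaternary would make that bond harder to close. It thought the methyl branch on C9 would add to the trouble. The forecaster judged N7-H7 to be a strong bond to give up. It expected no special stabilisation in a product with a hydrogen on nitrogen. The forecaster reasoned that turning a carbon-carbon pi bond into a sigma bond would be roughly offset by trading a carbon-nitrogen pi bond for a nitrogen-nitrogen pi bond. It concluded that there would be little pull to bring the barrier down. For the saddle point, the forecaster reasoned that hydrogen transfer in a cyclic array would leave N7-H7 clearly stretched and C2-H7 still long. With a reluctant carbon-carbon bond and a weak driving force, the transition state should sit near the middle of the path.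

Now to the calculation, and to energy. What follows is electronic energy at ωB97M-V/def2-TZVP on geometries from B3LYP-D3(BJ)/def2-SVP in the gas phase wherever nothing else is named, with each barrier counted from the complex of the two partners. Getting the two partners into their shapes costs energy, and the electronic distortion energy of partner B at B3LYP-D3(BJ)/def2-SVP in the gas phase, 18.0 kcal/mol, is smaller than that of partner A, 48.5 kcal/mol. The 48.5 kcal/mol of electronic energy to distort partner A, the 18.0 kcal/mol of electronic energy to distort partner B and the electronic interaction energy of -33.9 kcal/mol between them add up to the barrier of 32.6 kcal/mol in electronic energy above the separated molecules at B3LYP-D3(BJ)/def2-SVP in the gas phase. The main number of the step is a barrier of 44.5 kcal/mol in electronic energy above the complex of the two partners at ωB97M-V/def2-TZVP//B3LYP-D3(BJ)/def2-SVP in the gas phase. The blind forecast of 41.0 kcal/mol for the barrier in electronic energy above the complex of the two partners at ωB97M-V/def2-TZVP//B3LYP-D3(BJ)/def2-SVP in the gas phase came out 3.5 kcal/mol too low. The whole step comes to a -11.1 kcal/mol reaction energy in electronic energy between the minima at the two ends of the path at ωB97M-V/def2-TZVP//B3LYP-D3(BJ)/def2-SVP in the gas phase. At this level, the step is more downhill than the forecaster's guess of roughly offsetting bond changes implied.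

Energy is one thing, but a chemist also wants to see how the atoms move, and along the path the bonds change in one stage. Take the hydrogen on its way across. On the nitrogen side the path opens with N7-H7 measuring 1.02 Å at the reactant end of the path and comes to N7-H7 measuring 1.34 Å at the transition state. The forecast of 1.25 Å for N7-H7 came out 0.09 Å too short, which counts as a hit. On the carbon side the path closes with C2-H7 measuring 1.10 Å at the product end of the path, and the saddle point holds C2-H7 measuring 1.32 Å at the transition state. The forecast of 1.45 Å for C2-H7 came out 0.13 Å too long. For the bond that builds the skeleton, the saddle point has C6-C9 measuring 2.33 Å, set against C6-C9 measuring 1.56 Å at the product end of the path.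

Bond orders give a second view of the same saddle point, and the bond orders are of Wiberg's kind, in the IAO basis and the charges are IAO charges, at B3LYP-D3(BJ)/def2-SVP. The three shifting bonds between heavy atoms show N4-N7 with a bond order of 1.38 at the transition state, C9-N4 with a bond order of 1.53 and C6-C2 with a bond order of 1.36. The moving hydrogen carries 0.26 e on H7 at the reactant end of the path, then 0.19 e on H7 at the transition state. The carbon that receives it carries -0.34 e on C2 at the reactant end of the path, then -0.38 e on C2 at the transition state.

Now for the progress of the bonds that form and break. C2-H7 has covered 51% of the way to its product bond order. C6-C9 has covered 35% of the way to its product bond order. N7-H7 has covered 55% of the way to its product bond order. On average the three forming and breaking bonds stand at 47% of their change in bond order, and the calculation adds a synchronicity of 0.87 at the transition state. The blind forecast that the transition state would be central holds: the saddle point is central.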